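`COC(=O)C[N+:5](=[CH2:7])[CH-:10][C:9](C)=[C:8](C)[CH3:2]>>COC(=O)C[N:5]([CH3:7])/[CH:10]=[C:9](/C)[C:8](C)=[CH2:2]`

`C[C:9]([CH-:10][N+:5](c1ccncc1)=[CH2:7])=[C:8](C)[CH3:2]>>C/[C:9](=[CH:10]/[N:5](c1ccncc1)[CH3:7])[C:8](C)=[CH2:2]`

Read from left to right, both reactions drawn here are of one class: each is a [1,6] shift of hydrogen from a methyl group, cis to the dipole on the far carbon of the vinyl group, to the methylene end of a vinyl azomethine ylide, giving an N-methyl-1-aminodiene.

The two drawings differ in one group, the substituent on N5: the (methoxycarbonyl)methyl member carries a methylene group bonded to a methyl ester, and the 4-pyridyl member carries a pyridine ring, attached at the carbon across from the ring nitrogen. All the remaining atoms are drawn alike. Each reactant is a vinyl azomethine ylide. N5 bears a formal positive charge and is doubly bonded to the methylene carbon C7. N5 is also singly bonded to C10, a carbon with one hydrogen and a formal negative charge. C10 is bonded to C9, which bears a methyl group and is doubly bonded to C8. C8 bears two methyl groups, and one of these, C2, holds H2. In both reactions H2-C7 forms and H2-C2 breaks. In the same step C2-C8 and C9-C10 each rise to a double bond, while C8-C9 and N5-C7 each drop to a single bond. The varied group stands on N5, an end of N5-C7, next to C7, the atom that receives H2, and its own bonds stay as drawn. Each product is neutral: N5 bears the methyl group C7, the varied group and C10, and C10 is the end of a diene chain that runs through C9 and C8 to C2.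

The geometries come from B3LYP-D3(BJ)/def2-SVP for both kinds of energy, the harmonic frequencies from the same level; the numbers compared are barriers at B3LYP-D3(BJ)/def2-SVP in the gas phase; the zero of both barriers is the reactant at its lowest located minimum; a gap is called only where it is larger than 1.0 kcal/mol; the free energies are for 298.15 K, each molecule taken as an ideal gas at 1 atm. In electronic energy the calculation gives 3.1 kcal/mol for the (methoxycarbonyl)methyl member and 1.8 kcal/mol for the 4-pyridyl member: the 4-pyridyl member has the lower barrier, by 1.3 kcal/mol. The (methoxycarbonyl)methyl member comes to a barrier of 2.5 kcal/mol in free energy, the 4-pyridyl member to one of 1.6 kcal/mol: 0.9 kcal/mol apart, and so too close to call. The barriers move by -0.6 kcal/mol for the (methoxycarbonyl)methyl member and by -0.2 kcal/mol for the 4-pyridyl member between electronic energy and free energy; the 4-pyridyl member's barrier less the (methoxycarbonyl)methyl member's makes a gap of -1.3 kcal/mol before the change and of -0.9 kcal/mol after, a move of 0.4 kcal/mol. For the 41 pairs counted in this class, which 49 reactions make up, by size, the median move is 0.5 kcal/mol for a barrier and 0.4 kcal/mol for a gap, and eight gaps of ten move by 1.0 kcal/mol or less; 23 of the pairs have a gap that is called in electronic energy: in free energy the order is kept in 17 of these, turned round in none and too close to call in 6; this pair is among those counted. As for a further pair of this class, the gap in free energy is usually found within 1.0 kcal/mol of the gap in electronic energy; a barrier by itself moves by 0.5 kcal/mol in the median, more than a gap (0.4 kcal/mol) but less than twice as far; none of these numbers says how accurate the harmonic treatment is. This pair's gap moves by 0.4 kcal/mol, within the allowance of 1.0 kcal/mol; the order of the two is called in electronic energy and too close to call in free energy.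

How often such an estimate holds was counted on some computed cases of the class; for further cases it may hold less often.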